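Class, the first thing the forecaster thought on seeing the structures was that one of the two molecules should be a fragile one of high energy. Here is the step as drawn, with labels on the reacting atoms: `c1ccc([C:8]#[N+:9][S-:1])cc1.c1ccc([C:6]#[CH:3])nc1>>c1ccc(-[c:8]2[n:9][s:1][c:6](-c3ccccn3)[cH:3]2)cc1`.

As drawn, from left to right, this step is a 1,3-dipolar cycloaddition of a nitrile sulfide to an alkyne.

Partner A is `[S-:1][N+:9]#[C:8]c1ccccc1`, which bears S1, C8 and N9, and partner B is `[CH:3]#[C:6]c1ccccn1`, which bears C3 and C6.

Read the drawing with me before you reach for any energy. What can you see for free? Partner A carries a formal plus on N9 and a formal minus on S1, and C8 bears the phenyl ring. Partner B has a triple bond between C3 and C6; C6 bears the pyridyl ring, and C3 keeps its one hydrogen. Which bonds must form? There are two of them: C8-C3 and S1-C6. The product holds a new five-membered ring with sulfur and nitrogen side by side.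

Now follow the forecaster, who had only this drawing. It thought that the fragile dipole should have a small frontier-orbital gap and should react readily with the alkyne. The forecaster reasoned that closing the new ring should release a great deal of energy. It reasoned that such a strong pull should draw the transition state toward the reactant side.

What about the two forming bonds? The forecaster pictured C8 as the electrophilic end of the dipole and C3 as the more polarizable alkyne carbon, and it expected C8-C3 to be the shorter of the two. The forecaster pictured sulfur as large and soft, and it reasoned that the pyridyl group on C6 and the long natural carbon-sulfur distance should keep S1-C6 the longer one. The dipole and the alkyne should stay nearly linear, and the forecaster concluded that the transition state should be early.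

Keep those expectations on the board, and let us open the calculation. What do you find at the top of the path? The optimised structure has a single imaginary frequency of 286i cm-1. Along the path the bonds change in one stage.

How far apart are the reacting atoms there? Take the carbon end, where the saddle point has C8-C3 measuring 2.46 Å at the transition state. The forecast of 2.25 Å for C8-C3 is 0.21 Å shorter than the calculated value. Then turn to the sulfur end, where the same structure has S1-C6 measuring 2.65 Å. The forecast of 2.55 Å for S1-C6 is 0.10 Å shorter than the calculated value and counts as a hit. For scale, write next to these C8-C3 measuring 1.44 Å at the product end of the path and S1-C6 measuring 1.74 Å. And what is moving in the mode that carries the system over the top? Of the stretching of the two forming bonds in the imaginary mode, C8-C3 makes up 72%.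

Now you are ready for energies. Unless the sentence names something else, read every energy as electronic energy at PBE0-D3(BJ)/def2-TZVP on geometries from B3LYP-D3(BJ)/def2-SVP in the gas phase and every barrier as measured from the complex of the two partners. For the whole journey, the calculation has a -85.5 kcal/mol reaction energy between the minima at the two ends of the path, in electronic energy at PBE0-D3(BJ)/def2-TZVP//B3LYP-D3(BJ)/def2-SVP in the gas phase.

How high is the climb? You will meet two figures, and you should note where each one starts. The first is a barrier of 5.3 kcal/mol above the separated molecules, in electronic energy at B3LYP-D3(BJ)/def2-SVP in the gas phase. The second is a barrier of 14.8 kcal/mol above the complex of the two partners, in electronic energy at PBE0-D3(BJ)/def2-TZVP//B3LYP-D3(BJ)/def2-SVP in the gas phase. The blind forecast of 9.0 kcal/mol for the barrier in electronic energy above the complex of the two partners at PBE0-D3(BJ)/def2-TZVP//B3LYP-D3(BJ)/def2-SVP in the gas phase lies 5.8 kcal/mol under the calculated value.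

What does the climb pay for? Each partner has to change its shape. The electronic distortion energy of partner B at B3LYP-D3(BJ)/def2-SVP in the gas phase, 6.8 kcal/mol, is smaller than that of partner A, 10.6 kcal/mol. Against that bill stands an electronic interaction energy of -12.0 kcal/mol between the two distorted partners at the transition state at B3LYP-D3(BJ)/def2-SVP in the gas phase.

Next, the electrons. Bond orders are Wiberg bond orders in the IAO basis and charges are IAO charges, at B3LYP-D3(BJ)/def2-SVP. Which way does charge travel between the partners? Partner A has given up 0.07 e of charge at the transition state, and partner B has taken up 0.07 e of charge at the transition state. On sulfur you can follow it atom by atom, from S1 with a charge of -0.12 e at the reactant end of the path to S1 with a charge of 0.08 e at the transition state.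

One question remains on the board: how far have the bonds come at the top? Look at the new contacts, with C8-C3 with a bond order of 0.17 and S1-C6 with a bond order of 0.20. Inside the partners, the saddle point has C8-N9 with a bond order of 2.18 and C3-C6 with a bond order of 2.60. The two forming bonds have made 16% of their change in bond order on average. The blind forecast that the transition state would be early holds: the transition state is early. With the geometries unchanged, a better level, ωB97M-V/def2-TZVP, gives this step a barrier of 18.2 kcal/mol above the complex of the two partners and a reaction energy of -81.2 kcal/mol.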